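`c1csc(/[CH:7]=[CH:9]/[CH:5]=[CH2:2])c1.N#C[C:1]#[CH:6]>>N#C[C:1]1=[CH:6][C@@H:7](c2cccs2)[CH:9]=[CH:5][CH2:2]1`

`C[Si](C)(C)/[CH:7]=[CH:9]/[CH:5]=[CH2:2].N#C[C:1]#[CH:6]>>C[Si](C)(C)[C@H:7]1[CH:9]=[CH:5][CH2:2][C:1](C#N)=[CH:6]1`

Each of the two reactions drawn here, read from left to right, is a Diels-Alder reaction with an alkyne as the dienophile.

The 2-thienyl member carries a 2-thienyl group on C7 of its diene, and the trimethylsilyl member carries a trimethylsilyl group at that position; every other atom of the two reactant pairs is the same. The 2-thienyl group is a five-membered ring of four carbons and one sulfur, joined to C7 through the ring carbon next to sulfur. The trimethylsilyl group is a silicon atom bearing three methyl groups, joined to C7 through silicon. In each member the diene is an open chain of four carbons in the sequence C2, C5, C9, C7, with double bonds C2-C5 and C9-C7 and a methylene end at C2. The partner in both is one alkyne, with a cyano group on C1 and hydrogen on C6. Two bonds form, C2-C1 and C7-C6, and no bond breaks. C2-C5 and C9-C7 each drop to a single bond, and C5-C9 rises to a double bond. C1-C6 is drawn triple in the alkyne and double in the product. The changed group thus stands directly on an atom that gains a bond. Each product is a six-membered carbon ring with the sequence C1, C6, C7, C9, C5, C2, in which C7 is a stereocentre.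

At 1.0 kcal/mol or less a gap counts as too close to call; both media use one set of geometries, optimised in the gas phase; the zero of both barriers is the separated molecules; electronic energy and the level B3LYP-D3(BJ)/def2-SVP apply to every barrier here. The 2-thienyl member's barrier stands at 14.3 kcal/mol and the trimethylsilyl member's at 13.6 kcal/mol in the gas phase: 0.7 kcal/mol apart, and so too close to call. In a conductor-like polarizable continuum model of acetonitrile the calculation gives 14.4 kcal/mol for the 2-thienyl member and 12.9 kcal/mol for the trimethylsilyl member, a gap of 1.5 kcal/mol with the trimethylsilyl member as the lower. The barriers move by +0.1 kcal/mol for the 2-thienyl member and by -0.7 kcal/mol for the trimethylsilyl member between the gas phase and the conductor-like model of acetonitrile; the gap, the trimethylsilyl member's barrier less the 2-thienyl member's, goes from -0.7 kcal/mol to -1.5 kcal/mol: a move of 0.8 kcal/mol. Over 89 counted pairs, made of 121 reactions of this class, a barrier's move has a median size of 0.9 kcal/mol, a gap's move one of 0.4 kcal/mol, and eight of ten gaps move by no more than 0.9 kcal/mol; the order that is called in the gas phase, in 55 pairs, stands in the conductor-like model of acetonitrile in 51, is turned round in none and is too close to call in 4; this pair is one of those counted. Turning to a further pair of the class, the gap in the gas phase carries over to the conductor-like model of acetonitrile as it is, within 0.9 kcal/mol in eight cases of ten; the barriers themselves move at least twice as far: 0.9 kcal/mol in the median against 0.4 kcal/mol; these numbers are on the change of medium alone, not on how true the continuum model is. Here the gap moves by 0.8 kcal/mol, which is within the allowance of 0.9 kcal/mol; the order of the two is too close to call in the gas phase and called in the conductor-like model of acetonitrile, with the trimethylsilyl member the lower.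

How often such an estimate holds was counted on some computed cases of the class; for further cases it may hold less often.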